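Which bonds does the step `[N-:6]=[N+:3]=[O:4].C[C:7]#[C:2]c1ccc(Cl)cc1>>C[c:7]1[n:6][n:3][o:4][c:2]1-c1ccc(Cl)cc1` make, and what stands at its reacting atoms? The alkyne `C[C:7]#[C:2]c1ccc(Cl)cc1` carries a methyl group on C7 and a phenyl ring on C2, and that ring bears chlorine at the position opposite C2. Its partner `[N-:6]=[N+:3]=[O:4]` is a chain of three atoms, N6, N3 and O4, joined by the double bonds N3-N6 and O4-N3, with a negative formal charge on N6 and a positive one on N3. The two ends of that chain, N6 and O4, carry no further group, and neither alkyne carbon carries hydrogen. As drawn, from left to right, this step is a 1,3-dipolar cycloaddition of nitrous oxide to an alkyne. The product `C[c:7]1[n:6][n:3][o:4][c:2]1-c1ccc(Cl)cc1` is one molecule with a ring of five atoms, in the sequence O4, N3, N6, C7, C2. Three of these ring atoms come from nitrous oxide and two from the alkyne. Two bonds are new on the product side: O4-C2 joins the oxygen end of the chain to the carbon with the chlorophenyl group, and N6-C7 joins the nitrogen end to the carbon with the methyl group. No bond breaks as drawn. C2-C7, a triple bond in the alkyne, is a ring bond in the product, and O4-N3 and N3-N6 are ring bonds there too. The product is drawn with no formal charges. The comparison is of electronic energies in the gas phase; by reaction energy is meant the difference between the separate, relaxed molecules of the two sides; one set of geometries, optimised at B3LYP-D3(BJ)/def2-SVP, serves both levels. The reaction energy of this step is -43.6 kcal/mol at B3LYP-D3(BJ)/def2-SVP, -37.8 kcal/mol at B3LYP-D3(BJ)/def2-TZVP; the shift is +5.8 kcal/mol. Among the 119 steps counted for this class, the same change of level shifts the reaction energy by +5.8 kcal/mol in the median, by +5.3 kcal/mol to +6.3 kcal/mol in eight of ten; this step is among those counted and lies inside that span. For a further step in this class, add 5.8 kcal/mol to the value at B3LYP-D3(BJ)/def2-SVP, and the result estimates that step's reaction energy at B3LYP-D3(BJ)/def2-TZVP; 0.5 kcal/mol is the margin (how far that span reaches from its median); the margin is on the shift between the two levels alone, not on how accurate either level is. On this step -43.6 kcal/mol plus 5.8 kcal/mol gives -37.8 kcal/mol, which is the value computed at B3LYP-D3(BJ)/def2-TZVP to the tenth; without the median shift the two values lie 5.8 kcal/mol apart.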